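In `CC(=O)[CH:5]=[N+:4]=[N-:3].COC[C:7]#[N:8]>>COC[C:7]1=[N:8][N:3]=[N:4][C@@H:5]1C(C)=O` the bonds to be made are C5-C7 and N3-N8, and every atom pair joined on the left stays joined on the right. As drawn, from left to right, this step is a 1,3-dipolar cycloaddition of a diazo compound to a nitrile.

What are the two molecules? The diazo compound `CC(=O)[CH:5]=[N+:4]=[N-:3]` has C5 bearing one hydrogen and an acetyl group. C5 is also joined to N4, which carries the formal plus charge, and N4 is joined to the terminal N3, which carries the formal minus charge. The nitrile `COC[C:7]#[N:8]` has a methoxymethyl group on C7, and N8 is its terminal atom, joined to C7 alone.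

Which atom meets which? C5 of the diazo compound meets C7 of the nitrile, and N3 meets N8. The two ends of the diazo unit are thus joined to the two ends of the triple bond. The acetyl group and the methoxymethyl group are drawn alike on both sides of the arrow.

What becomes of the bonds already there? C5-N4 drops to a single bond. C7-N8, a triple bond in the nitrile, is a double bond in the product. N3-N4 is drawn double on both sides of the arrow.

What is new in the product `COC[C:7]1=[N:8][N:3]=[N:4][C@@H:5]1C(C)=O`? It has a five-membered ring of two carbons and three nitrogens, and no formal charge remains. C5 now bears its hydrogen, the acetyl group, N4 and C7, and it is drawn as a stereocentre.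

What shape do the reacting atoms take on the path? At the saddle point they form a ring of five atoms, and the acetyl carbonyl group is s-trans to the reacting C5-N4 double bond.

Barriers from the separated molecules, in electronic energy, in the gas phase, on geometries optimised at B3LYP-D3(BJ)/def2-SVP. Between B3LYP/def2-SVP and B3LYP-D3(BJ)/def2-SVP this step's barrier moves by -6.3 kcal/mol: from 25.4 kcal/mol to 19.1 kcal/mol. In its class, 44 steps computed alike, the same change comes to -6.6 kcal/mol in the median and to between -8.7 kcal/mol and -5.2 kcal/mol in eight of ten: this step lies inside that span. The barrier at B3LYP/def2-SVP with the class's median added came within 2.1 kcal/mol of the barrier at B3LYP-D3(BJ)/def2-SVP in eight of ten or more of these steps: allow for as much on a next step of the class. For this step the sum is 18.8 kcal/mol and the barrier at B3LYP-D3(BJ)/def2-SVP 19.1 kcal/mol: 0.3 kcal/mol apart, within the allowance; with nothing added the two barriers lie 6.3 kcal/mol apart; this step is itself among the 44 steps counted.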